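`CCOC(=O)[C@H:8]([CH2:7][CH:9]=[CH2:3])[CH:1]=[CH2:2]>>CCOC(=O)/[CH:8]=[CH:1]/[CH2:2][CH2:3][CH:9]=[CH2:7]`

`c1ccc(O[C@H:8]([CH2:7][CH:9]=[CH2:3])[CH:1]=[CH2:2])cc1>>c1ccc(O/[CH:8]=[CH:1]/[CH2:2][CH2:3][CH:9]=[CH2:7])cc1`

Taken from left to right as drawn, the one reaction is a Cope rearrangement and so is the other.

The single change between the two structures is the group on C8: the ethoxycarbonyl member carries an ethoxycarbonyl group there, bonded through its carbonyl carbon, and the phenoxy member carries a phenoxy group, bonded through its oxygen. The atoms that react carry the same labels in both members, so they can be told once. On the left-hand side of each reaction stands one open chain with a branch at C8. That carbon bears a hydrogen, the group, a two-carbon arm with the double bond C1-C2, and a three-carbon arm made of C7, C9 and C3, with its double bond C3-C9. On the right-hand side stands one unbranched chain with the group at its end: C8, C1, C2, C3, C9 and C7 in a row. The right-hand side has a new single bond, C3-C2, and C7-C8 is gone. C1-C2 drops to a single bond, and so does C3-C9. C8-C1 rises to a double bond, and so does C9-C7. On the left-hand side the group sits directly on C8, an atom at one end of the bond that is gone. On the right-hand side it sits on that same atom, now one end of the double bond C8-C1, with C2, an end of the new bond, two bonds off.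

One definition serves both members: right-hand side less left-hand side, taken between the reactant and the product, each at its lowest located minimum; structures are not part of the comparison: reactants and products are those optimised at B3LYP-D3(BJ)/def2-SVP for both levels; lower means more negative or less positive, and a lower member is named only where the two differ by more than 1.0 kcal/mol; neither the kind of energy nor the medium changes: each number is an electronic reaction energy in the gas phase.

At B3LYP-D3(BJ)/def2-SVP, -3.6 kcal/mol is computed as the reaction energy of the ethoxycarbonyl member, -2.4 kcal/mol as that of the phenoxy member; the ethoxycarbonyl member's reaction energy is the lower of the two, by 1.2 kcal/mol.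

For the reaction energy at ωB97M-V/def2-TZVP the calculation returns -2.3 kcal/mol for the ethoxycarbonyl member and -1.2 kcal/mol for the phenoxy member: the ethoxycarbonyl member is lower in reaction energy by 1.1 kcal/mol.

The difference, the phenoxy member's reaction energy less the ethoxycarbonyl member's, is what a formal exchange would cost or give: the phenoxy member's reaction forwards together with the ethoxycarbonyl member's backwards.

Between B3LYP-D3(BJ)/def2-SVP and ωB97M-V/def2-TZVP the shifts in reaction energy are +1.3 kcal/mol for the ethoxycarbonyl member, +1.2 kcal/mol for the phenoxy member; the difference between the two changes by 0.1 kcal/mol, from +1.2 kcal/mol to +1.1 kcal/mol.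

Within the class (249 counted pairs from 192 reactions), one reaction energy shifts by 1.7 kcal/mol and a pair's difference by 0.7 kcal/mol (median sizes); in eight pairs out of ten the difference changes by 1.3 kcal/mol at most; of 184 pairs with a lower member at B3LYP-D3(BJ)/def2-SVP, that member is still the lower at ωB97M-V/def2-TZVP in 155, the other one in none, and the call is too close in 29; this pair is part of that count.

If a further pair from the class is to be judged, the difference at B3LYP-D3(BJ)/def2-SVP is kept as the estimate at ωB97M-V/def2-TZVP, with 1.3 kcal/mol either way covering eight cases out of ten; in 155 of the 184 ranked pairs the lower member stays the same; for a single reaction energy the median shift is 1.7 kcal/mol, two times the difference's 0.7 kcal/mol or more; the accuracy of either level is not what these counts test.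

Held against that rule, this pair's difference changes by 0.1 kcal/mol, within the rule's 1.3 kcal/mol; the ranking is the same both times: the ethoxycarbonyl member lies lower at B3LYP-D3(BJ)/def2-SVP and at ωB97M-V/def2-TZVP.

How often such an estimate holds was counted on some computed cases of the class; for further cases it may hold less often.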